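`CCC(=O)[C:3]1=[CH:7][O:2][C:5]1(C)C>>CCC(=O)[C:3]([CH:7]=[O:2])=[C:5](C)C`

`COC(=O)[C:3]1=[CH:7][O:2][C:5]1(C)C>>COC(=O)[C:3]([CH:7]=[O:2])=[C:5](C)C`

The two reactions shown share their class: either one, taken from left to right as drawn, is a four-electron ring opening of a 2H-oxete.

Same core in both reactions: the left-hand side is a four-membered ring with one oxygen and one carbon-carbon double bond in it, and the right-hand side is an open chain with no ring at all. On the left, C3 and C7 share the double bond, O2 links C7 to C5, and C5, which carries two methyl groups, closes back onto C3. Right-hand side against left-hand side, for both members at once: O2-C5 breaks, which is what opens the ring. O2-C7 rises to a double bond, so C7 is an aldehyde carbon on the right. C3-C5 rises to a double bond, and C7-C3 drops to a single bond. The one thing that differs is the group on C3: a propanoyl group in the propanoyl member, a methoxycarbonyl group in the methoxycarbonyl member. On both sides its carbonyl carbon is bonded straight to C3, so the group sits on an atom whose bonds change, next to C5 and C7, with O2 one atom beyond them. The ethyl chain of the propanoyl group and the methoxy oxygen of the methoxycarbonyl group stand on that carbonyl carbon, a step further off.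

Only the level changes; the reaction energies stay electronic and in the gas phase; both reaction energies are defined alike: the difference between the reactant and the product, each at its lowest located minimum, with the left-hand side subtracted; structures are not part of the comparison: reactants and products are those optimised at B3LYP-D3(BJ)/def2-SVP for both levels; reaction energies are ranked with their signs, the more negative being the lower, and not ranked at 1.0 kcal/mol or less apart.

At B3LYP/def2-SVP, -15.0 kcal/mol is computed as the reaction energy of the propanoyl member, -17.9 kcal/mol as that of the methoxycarbonyl member; the methoxycarbonyl member's reaction energy is the lower of the two, by 2.9 kcal/mol.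

For the reaction energy at B3LYP-D3(BJ)/def2-SVP the calculation returns -16.0 kcal/mol for the propanoyl member and -18.7 kcal/mol for the methoxycarbonyl member: a difference of 2.7 kcal/mol, and the methoxycarbonyl member lies lower.

The difference, the methoxycarbonyl member's reaction energy less the propanoyl member's, is itself a reaction energy: that of a formal exchange, the methoxycarbonyl member's reaction run forwards and the propanoyl member's run backwards.

The step from B3LYP/def2-SVP to B3LYP-D3(BJ)/def2-SVP changes the reaction energy of the propanoyl member by -1.0 kcal/mol and that of the methoxycarbonyl member by -0.8 kcal/mol; the difference was -2.9 kcal/mol and becomes -2.7 kcal/mol: a change of 0.2 kcal/mol.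

In this class, where 368 pairs of 264 reactions are counted, the median shift of a reaction energy is 0.6 kcal/mol in size, the median change of a difference 0.3 kcal/mol; eight in ten differences change by 0.6 kcal/mol or less; 310 pairs can be ranked at B3LYP/def2-SVP, and at B3LYP-D3(BJ)/def2-SVP the ranking is unchanged in 297, reversed in none and lost, as too close, in 13; this pair was itself counted.

Given a further pair from this class, the difference at B3LYP/def2-SVP serves as the estimate at B3LYP-D3(BJ)/def2-SVP, to within 0.6 kcal/mol eight times out of ten; in 297 of the 310 ranked pairs the lower member stays the same; for a single reaction energy the median shift is 0.6 kcal/mol, two times the difference's 0.3 kcal/mol or more; agreement between the two settings is counted; the accuracy of either level is a separate matter.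

For this pair the rule is off by 0.2 kcal/mol, a miss within the 0.6 kcal/mol that covers eight pairs in ten; at B3LYP/def2-SVP as at B3LYP-D3(BJ)/def2-SVP, the lower reaction energy belongs to the methoxycarbonyl member.

How often such an estimate holds was counted on some computed cases of the class; for further cases it may hold less often.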